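In `C[C:5]#[N+:9][CH2-:6].COC(=O)C[C:2]#[C:7]C>>COC(=O)C[C:2]1=[C:7](C)[C:5](C)=[N:9][CH2:6]1`, a methyl group sits on C5, and N9 stands between C5 and C6. C6 is a methylene end with the formal negative charge, and N9 carries the formal positive charge. In the second molecule, C7 bears a methyl group and C2 bears a methylene group that links it to the ester group, so the ester carbon stands one atom away from C2. Two bonds form, C5-C7 and C6-C2. The product holds a five-membered ring made of C2, C7, C5, N9 and C6, with the methyl groups still on C5 and C7 and the ester side chain still on C2. C2 and C7 are joined by a triple bond on the left of the arrow and by a double bond on the right, and so are C5 and N9.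

The step drawn here, read from left to right, is a 1,3-dipolar cycloaddition of a nitrile ylide to an alkyne.

The saddle point and the minima on both sides of it were optimised at B3LYP-D3(BJ)/def2-SVP in the gas phase, and each other level named below is a single point on those structures. What barrier belongs to this saddle point at the level of its own geometry? How far from that number does each other level stand? And what does each level give for the whole step, where it can be stated?

Read every energy as electronic energy at B3LYP-D3(BJ)/def2-SVP in the gas phase unless the sentence names something else, and every barrier as measured from the separated molecules.

For the optimised saddle point, the calculation finds a 7.9 kcal/mol barrier in electronic energy above the separated molecules at B3LYP-D3(BJ)/def2-SVP in the gas phase. The whole step comes with a reaction energy in electronic energy between the separate, relaxed molecules of the two sides at B3LYP-D3(BJ)/def2-SVP in the gas phase that comes to -93.3 kcal/mol.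

Now the single points, taken one level after another, with B3LYP/6-31G(d) as the opening case. Here the same saddle point carries a 12.9 kcal/mol barrier in electronic energy above the separated molecules at B3LYP/6-31G(d)//B3LYP-D3(BJ)/def2-SVP in the gas phase. For the two ends of the step, this single point yields a reaction energy in electronic energy between the separate, relaxed molecules of the two sides at B3LYP/6-31G(d)//B3LYP-D3(BJ)/def2-SVP in the gas phase that comes to -89.1 kcal/mol. Set beside the geometry's own level, from B3LYP-D3(BJ)/def2-SVP to B3LYP/6-31G(d)//B3LYP-D3(BJ)/def2-SVP the barrier, counted from the separated molecules, rises by 5.0 kcal/mol; both barriers are in electronic energy in the gas phase.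

Then comes M06-2X/def2-TZVP, a different name and a different basis set. The saddle point now has an 11.0 kcal/mol barrier in electronic energy above the separated molecules at M06-2X/def2-TZVP//B3LYP-D3(BJ)/def2-SVP in the gas phase. The ends of the step are separated by a reaction energy in electronic energy between the separate, relaxed molecules of the two sides at M06-2X/def2-TZVP//B3LYP-D3(BJ)/def2-SVP in the gas phase that comes to -91.2 kcal/mol. Against the starting level, from B3LYP-D3(BJ)/def2-SVP to M06-2X/def2-TZVP//B3LYP-D3(BJ)/def2-SVP the barrier, counted from the separated molecules, rises by 3.1 kcal/mol; both barriers are in electronic energy in the gas phase.

The remaining level is ωB97M-V/def2-TZVP. Its single point on the saddle point returns a 10.3 kcal/mol barrier in electronic energy above the separated molecules at ωB97M-V/def2-TZVP//B3LYP-D3(BJ)/def2-SVP in the gas phase. For the whole step there is a reaction energy in electronic energy between the separate, relaxed molecules of the two sides at ωB97M-V/def2-TZVP//B3LYP-D3(BJ)/def2-SVP in the gas phase that comes to -96.7 kcal/mol. Measured once more against the starting level, from B3LYP-D3(BJ)/def2-SVP to ωB97M-V/def2-TZVP//B3LYP-D3(BJ)/def2-SVP the barrier, counted from the separated molecules, rises by 2.4 kcal/mol; both barriers are in electronic energy in the gas phase.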